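Question: how high is the barrier of the cycloaddition `COC(=O)[C:4]1=[CH:9][CH:1]=[CH:8]C1.C[N:7]=[CH2:5]>>COC(=O)[C@:4]12C[C@H:8]([CH:1]=[CH:9]1)[CH2:5][N:7]2C`, and which numbers may rightly be quoted for it?

Start from the drawn structures. The diene `COC(=O)[C:4]1=[CH:9][CH:1]=[CH:8]C1` is a five-membered carbon ring in which C4, C9, C1 and C8 carry the two double bonds. C4 bears the methyl ester group, and C8 bears only a hydrogen. The partner `[CH2:5]=[N:7]C` has a carbon-nitrogen double bond between the methylene carbon C5 and N7, and N7 carries a methyl group. Two bonds form: C8-C5 closes and C4-N7 closes. C1-C9 rises to a double bond, while C8-C1, C9-C4 and C5-N7 each drop to a single bond. The reacting atoms make a ring of six at the transition state, which is endo and s-cis, and the product `COC(=O)[C@:4]12[CH:9]=[CH:1][C@H:8]([CH2:5][N:7]1C)C2` is bicyclic with the ester group on the bridgehead C4.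

The forecaster reasoned that the ester group draws electron density out of the diene, and that the unactivated imine should offer no good electronic partner to it. It reasoned that the cyclic diene is preorganised, so the barrier should be neither very small nor very great. For the reaction energy the forecaster argued that trading two pi bonds for two sigma bonds should release energy, but it thought that the weaker carbon-nitrogen sigma bond, the bridged skeleton and the lost conjugation of the ester would trim the release.

On conventions, energies are given in electronic energy at ωB97M-V/def2-TZVP//B3LYP-D3(BJ)/def2-SVP in the gas phase, unless something else is named, and a barrier is counted from the separated molecules. The saddle point then stands at a barrier of 20.3 kcal/mol in electronic energy above the separated molecules at ωB97M-V/def2-TZVP//B3LYP-D3(BJ)/def2-SVP in the gas phase. The blind forecast of 23.0 kcal/mol for the barrier in electronic energy above the separated molecules at ωB97M-V/def2-TZVP//B3LYP-D3(BJ)/def2-SVP in the gas phase came out 2.7 kcal/mol too high. Across the whole step the calculation gives a reaction energy in electronic energy between the separate, relaxed molecules of the two sides at ωB97M-V/def2-TZVP//B3LYP-D3(BJ)/def2-SVP in the gas phase that comes to -16.3 kcal/mol. Regarding this second quantity, the blind forecast of -27.0 kcal/mol for the reaction energy in electronic energy between the separate, relaxed molecules of the two sides at ωB97M-V/def2-TZVP//B3LYP-D3(BJ)/def2-SVP in the gas phase came out 10.7 kcal/mol too low.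

Now the kind of energy, taken one at a time. With the vibrational ground level included, going from electronic energy to electronic energy with zero-point energy at B3LYP-D3(BJ)/def2-SVP in the gas phase raises the barrier, counted from the separated molecules, by 2.4 kcal/mol. The thermal terms lead to a barrier of 21.6 kcal/mol in enthalpy above the separated molecules at ωB97M-V/def2-TZVP//B3LYP-D3(BJ)/def2-SVP in the gas phase. The next kind is a barrier of 36.0 kcal/mol in free energy (harmonic, 1 atm) above the separated molecules at ωB97M-V/def2-TZVP//B3LYP-D3(BJ)/def2-SVP in the gas phase. Treating the soft vibrations differently yields a barrier of 36.1 kcal/mol in free energy (low modes after Grimme, 1 atm) above the separated molecules at ωB97M-V/def2-TZVP//B3LYP-D3(BJ)/def2-SVP in the gas phase. The standard state of a free energy for dissolved species fixes every species at unit molar concentration in place of unit pressure. On that footing the same saddle point has a barrier of 34.2 kcal/mol in free energy (low modes after Grimme, 1 M) above the separated molecules at ωB97M-V/def2-TZVP//B3LYP-D3(BJ)/def2-SVP in the gas phase.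

Finally the level of theory: keeping the structures of the saddle point and of the minima on both sides as B3LYP-D3(BJ)/def2-SVP gave them, the barrier in electronic energy above the separated molecules in the gas phase is 15.7 kcal/mol at B3LYP-D3(BJ)/def2-SVP, 20.4 kcal/mol at B3LYP-D3(BJ)/def2-TZVP, 18.4 kcal/mol at M06-2X/6-311+G(d,p), 20.8 kcal/mol at ωB97X-D/6-311+G(d,p) and 20.3 kcal/mol at ωB97M-V/def2-TZVP. For the same functional with the other basis, set against B3LYP-D3(BJ)/def2-SVP, B3LYP-D3(BJ)/def2-TZVP//B3LYP-D3(BJ)/def2-SVP raises the barrier, counted from the separated molecules, by 4.7 kcal/mol, both in electronic energy in the gas phase. For two other functionals, set against B3LYP-D3(BJ)/def2-SVP, M06-2X/6-311+G(d,p)//B3LYP-D3(BJ)/def2-SVP raises the barrier, counted from the separated molecules, by 2.7 kcal/mol, both in electronic energy in the gas phase, and set against B3LYP-D3(BJ)/def2-SVP, ωB97X-D/6-311+G(d,p)//B3LYP-D3(BJ)/def2-SVP raises the barrier, counted from the separated molecules, by 5.1 kcal/mol, both in electronic energy in the gas phase.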